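`C1CC1C[O:6][CH2:1][CH3:4]`

Three atoms make up the ring in which the bonds change at the saddle point: C1, C4 and H1. The starting ether is `CCOCC1CC1`, and with labels it reads `C1CC1C[O:6][CH2:1][CH3:4]`. C1 is the carbon next to the ether oxygen O6. It carries the hydrogen H1 and the methyl carbon C4. On the other side of O6 hangs a methylene group with a cyclopropane ring, and nothing there takes part.

The whole step is `C1CC1C[O:6][CH2:1][CH3:4]>>C1CC1C[O+:6]=[CH-:1].[CH4:4]`. H1 moves from C1 to its neighbour C4. In bond terms, C1-H1 breaks, C4-C1 breaks and C4-H1 forms. C4 then leaves with four hydrogens as methane, `C`. What stays is `[CH-:1]=[O+:6]CC1CC1`, drawn with a positive formal charge on O6 and a negative one on C1. In that drawing C1-O6 rises to a double bond. One molecule becomes two, and the fragment that keeps the oxygen has a carbon with a single hydrogen.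

For somebody who plans reactions, two things are open. How high is the climb to that three-atom ring? And how much does the answer move when the same structures are handed to another level of theory? A word on conventions comes before any energy: unless something else is named, an energy here is an electronic energy at B3LYP-D3(BJ)/def2-SVP in the gas phase, and a barrier is counted from the minimum at the reactant end of the path. The saddle point and the minima on both sides were optimised at B3LYP-D3(BJ)/def2-SVP, and each other level is a single point on those structures.

For the climb at the geometry's own level, the calculation gives a barrier of 83.5 kcal/mol in electronic energy above the minimum at the reactant end of the path at B3LYP-D3(BJ)/def2-SVP in the gas phase. The next level is the same functional and basis set under its plain name, and there the calculation gives a barrier of 82.6 kcal/mol in electronic energy above the minimum at the reactant end of the path at B3LYP/def2-SVP//B3LYP-D3(BJ)/def2-SVP in the gas phase. Then come the two levels with the other basis set. For the first of them the calculation gives a barrier of 88.5 kcal/mol in electronic energy above the minimum at the reactant end of the path at M06-2X/def2-TZVP//B3LYP-D3(BJ)/def2-SVP in the gas phase. For the second it gives a barrier of 87.2 kcal/mol in electronic energy above the minimum at the reactant end of the path at ωB97M-V/def2-TZVP//B3LYP-D3(BJ)/def2-SVP in the gas phase.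

What does the step cost from end to end? Here the calculation gives a reaction energy of 65.0 kcal/mol in electronic energy between the minima at the two ends of the path at B3LYP-D3(BJ)/def2-SVP in the gas phase. The next level yields a reaction energy of 62.7 kcal/mol in electronic energy between the minima at the two ends of the path at B3LYP/def2-SVP//B3LYP-D3(BJ)/def2-SVP in the gas phase. Then the calculation gives a reaction energy of 64.7 kcal/mol in electronic energy between the minima at the two ends of the path at M06-2X/def2-TZVP//B3LYP-D3(BJ)/def2-SVP in the gas phase. The fourth value it gives is a reaction energy of 62.1 kcal/mol in electronic energy between the minima at the two ends of the path at ωB97M-V/def2-TZVP//B3LYP-D3(BJ)/def2-SVP in the gas phase.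

Now the shifts of the barrier against the geometry's own level, in the same order. According to the calculation, going from B3LYP-D3(BJ)/def2-SVP to B3LYP/def2-SVP//B3LYP-D3(BJ)/def2-SVP, in electronic energy in the gas phase, moves the barrier, counted from the minimum at the reactant end of the path, by 0.9 kcal/mol, which counts as about the same. By the same reckoning, going from B3LYP-D3(BJ)/def2-SVP to M06-2X/def2-TZVP//B3LYP-D3(BJ)/def2-SVP, in electronic energy in the gas phase, raises the barrier, counted from the minimum at the reactant end of the path, by 4.9 kcal/mol. And by the calculation, going from B3LYP-D3(BJ)/def2-SVP to ωB97M-V/def2-TZVP//B3LYP-D3(BJ)/def2-SVP, in electronic energy in the gas phase, raises the barrier, counted from the minimum at the reactant end of the path, by 3.7 kcal/mol.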